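The forecaster could see the two drawn reactants, the drawn product and the list of bonds that change; it could see no energy, no length and no bond order. To name the molecules, partner A is `[C-:2]#[O+:7]`, which bears C2 and O7, and partner B is `C[CH2:9]CC(C)(C)O`, which bears H9 and C9. The product `C[CH:9]([CH:2]=[O:7])CC(C)(C)O` carries an aldehyde group on C9. As drawn, C9-H9 breaks, while C2-H9 forms and C9-C2 forms, and the three reacting atoms C2, H9 and C9 make up a ring of three atoms at the transition state.

The forecaster pictured H9 bridging C9 and C2 in a compact arrangement of three centres. It reasoned that a strong and non-polar bond would have to be broken with essentially no help from either partner. The forecaster thought the overall reaction close to thermoneutral, so that the barrier should carry almost the whole intrinsic cost of the rearrangement. The secondary carbon C9 was expected to help only slightly, and the tertiary alcohol group was thought to be too remote to take part. For the geometry, the forecaster expected the hydrogen to be on its way but still in transfer. The new bond to C2 should then be somewhat stretched against a normal aldehyde bond to hydrogen, and the breaking bond at C9 should be clearly elongated. The forecaster argued that the carbon-carbon bond would also be only partly made, and it concluded from this and from the assumed thermoneutrality that the transition state would be central.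

The geometry comes before the energies. For the bond to be given up, the optimised reactant complex has C9-H9 at 1.10 Å at the reactant end of the path, and the saddle point has C9-H9 at 1.77 Å at the transition state. On this length, the forecast of 1.45 Å for C9-H9 was 0.32 Å too short. The new bond to hydrogen stands with C2-H9 at 1.09 Å, beside C2-H9 at 1.12 Å at the product end of the path. The blind forecast of 1.25 Å for C2-H9 at the transition state was 0.16 Å too long. The carbon-carbon contact appears with C9-C2 at 2.14 Å, against C9-C2 at 1.52 Å at the product end of the path.

How high is the climb to this structure? A convention is needed here: barriers are counted from the complex of the two partners; unless something else is named they are given in electronic energy, in the gas phase, at ωB97M-V/def2-TZVP//B3LYP-D3(BJ)/def2-SVP. According to the calculation, with the saddle point and the minima on both sides kept as optimised at B3LYP-D3(BJ)/def2-SVP, the barrier in electronic energy above the complex of the two partners in the gas phase comes to 74.4 kcal/mol at B3LYP-D3(BJ)/def2-SVP, 83.8 kcal/mol at M06-2X/def2-TZVP and 84.4 kcal/mol at ωB97M-V/def2-TZVP. Concerning the height, the blind forecast of 80.0 kcal/mol for the barrier in electronic energy above the complex of the two partners at ωB97M-V/def2-TZVP//B3LYP-D3(BJ)/def2-SVP in the gas phase was 4.4 kcal/mol too low. The two ends of the path are separated by a -1.2 kcal/mol reaction energy in electronic energy between the minima at the two ends of the path at ωB97M-V/def2-TZVP//B3LYP-D3(BJ)/def2-SVP in the gas phase. Splitting the transition state into its two distorted partners shows where the cost sits: the electronic distortion energy of partner A at B3LYP-D3(BJ)/def2-SVP in the gas phase, 2.6 kcal/mol, is smaller than that of partner B, 60.6 kcal/mol.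

What remains is how far the bonds have come at the saddle point. As a definition, bond orders are Wiberg bond orders in the IAO basis and charges are IAO charges, at B3LYP-D3(BJ)/def2-SVP. For the two bonds to hydrogen, C9-H9 has made 92% of its change in bond order at the transition state, and C2-H9 has made 91% of its change in bond order. For the carbon-carbon bond, C9-C2 has made 63% of its change in bond order. Over the set, the three forming and breaking bonds have made 82% of their change in bond order on average. As to the place of the saddle point along the path, the blind forecast that the transition state would be central does not hold: this is a late transition state.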